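The reactant, `[CH3:4][CH2:7][C:6](C)(N)[CH:1]=O`, is a small aminoaldehyde built around one quaternary carbon, C6. On C6 sit four things: an amino group, a methyl group, the aldehyde carbon C1 and the methylene carbon C7 of an ethyl group. C7 carries two hydrogens, one of them named H7, and the terminal methyl carbon C4. The aldehyde carbon and the ethyl group are thus neighbours across C6.

Two fragmentations can be drawn from this arrangement. Both break C6-C1, and in both C6-C7 rises to a double bond, giving an enamine and a carbonyl compound. The fork lies in what C7 hands over to C1. In channel 2, written `C[C:6](N)([CH:1]=O)[CH2:7][CH3:4]>>C[C:6](N)=[CH2:7].O=[CH:1][CH3:4]`, C7-C4 breaks and C4-C1 forms, and the products are `C=C(C)N` and `CC=O`. In channel 1, written `C[CH2:7][C:6](C)(N)[CH:1]=O>>C/[CH:7]=[C:6](/C)N.O=[CH2:1]`, C7-H7 breaks and C1-H7 forms, and the products are `C/C=C(/C)N` and `C=O`. In each channel the reacting atoms form a ring of four atoms at the transition state.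

From the structures alone, the forecaster reasoned that both four-membered arrangements should lie high, and that the question would be which group bridges C7 and C1 with less trouble. The forecaster argued that a hydrogen, with its round orbital, could overlap with both carbons at once. The forecaster pictured the amino group as feeding the developing double bond and the carbonyl carbon as a willing acceptor of hydrogen. A methyl carbon, in the forecaster's view, would have to bridge with a directional orbital and would overlap poorly with both partners. The forecaster thought that the product pair of channel 2 might be slightly more comfortable, but judged that this would count for little against the handicap of moving a carbon. The forecaster expected that channel 1 would have the lower barrier by a clear margin.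

A word on conventions: barriers are counted from the reactant as the data set optimised it on its own; unless something else is named they are given in electronic energy, in the gas phase, at B3LYP-D3/TZVP. The energies are the RGD1 data set's own, at B3LYP-D3/TZVP; the set assigned each saddle point to its reaction with a trained classifier and reports no path followed from any of them at a DFT level; bond orders and charges are ours, at B3LYP-D3(BJ)/def2-SVP on the data set's geometries. As to which barrier lies below the other, the blind forecast that channel 1 would have the lower barrier holds: the barrier in electronic energy at B3LYP-D3/TZVP in the gas phase (above the reactant as the data set optimised it on its own) on channel 1, 72.0 kcal/mol, is lower than that on channel 2, 86.7 kcal/mol. On the size of the difference: the blind forecast of 18.0 kcal/mol for the gap by which channel 1 would lie below the other, both barriers taken in electronic energy at B3LYP-D3/TZVP in the gas phase (above the reactant as the data set optimised it on its own), came out 3.3 kcal/mol too large.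

Now each saddle point in turn. For the methyl transfer, the optimised geometry has C4-C1 at 2.01 Å and C6-C1 at 1.75 Å and C7-C4 at 2.27 Å at the transition state of channel 2. To judge how much each bond has changed one needs bond orders, and the bond orders are of Wiberg's kind, in the IAO basis, at B3LYP-D3(BJ)/def2-SVP on the data set's geometries. By that measure, on average the three forming and breaking bonds stand at 51% of their change in bond order at the transition state of channel 2. Within the four-membered ring, at the transition state of channel 2, C4-C1 is less advanced than C7-C4, and C7-C4 is further along than C6-C1 at the transition state of channel 2.

For the hydrogen transfer, the saddle point shows C1-H7 at 1.25 Å and C7-H7 at 1.63 Å and C6-C1 at 1.76 Å at the transition state of channel 1. Here on average the three forming and breaking bonds stand at 58% of their change in bond order. Among its bonds, C1-H7 is further along than C6-C1 at the transition state of channel 1, and at the transition state of channel 1, C6-C1 is less advanced than C7-H7.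

Set side by side, the mean share of their change in bond order that the three forming and breaking bonds have made at the transition state of channel 2, 51%, is smaller than that at the transition state of channel 1, 58%. On how evenly the bonds change, the synchronicity at the transition state of channel 1, 0.79, and that at the transition state of channel 2, 0.82, are about the same. As for position, the transition state is central in both channels.

The product sides deserve a look as well: the reaction energy in electronic energy at B3LYP-D3/TZVP in the gas phase (between the molecules of the two sides, each as the data set optimised it on its own) on channel 2, 13.9 kcal/mol, is lower than that on channel 1, 22.2 kcal/mol.

That leaves the barriers themselves. In the calculation channel 1 has the lower barrier of the two channels told here, and the barrier in electronic energy at B3LYP-D3/TZVP in the gas phase (above the reactant as the data set optimised it on its own) of channel 2 lies 14.7 kcal/mol above that of channel 1.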